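We start at the board with `c1n(c(ccc1)=O)C[C:1]([NH:5][c:2]1n(C)c2ccccc2c1)=[O:4]`, molecule A. Beginning at the methyl group on the indole nitrogen, we step to the neighbouring ring carbon C2, which carries N5. N5 holds H5 and the carbonyl carbon C1, and C1 holds O4 and a methylene group that leads to the ring nitrogen of a six-membered pyridone. The neural network potential OrbMol v2 supplied both geometries and energies. At the outset C2 of molecule A stands on the side of O4, and at the finish H5 does. The step, each time, is a turn about the carbon-nitrogen bond in an N-aryl amide.

Next we draw `c1(NC(=O)CSc2s[c:6](nn2)[NH:7][C:11]([CH2:10]Cl)=[O:9])ncc(cc1)Br`, molecule B. We begin at the bromine on the pyridine ring and walk through the ring carbon beside the pyridine nitrogen to an amide group, then along a methylene group to a sulfur atom. That sulfur sits on a five-membered ring containing a further sulfur and two adjacent nitrogens. The ring carbon C6 carries N7, N7 holds H7 and C11, and C11 holds O9 and the chlorine-bearing methylene carbon C10. At the outset C6 of molecule B stands on the side of O9, and at the finish H7 does. C11-C10 of molecule B turns as well on the way.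

Our third drawing is `C1OCCN(C1)S(c1cc[c:15]([NH:12][C:17](=[O:16])[c:14]2ccccc2)c2c1cccc2)(=O)=O`, molecule C. We begin in the six-membered morpholine ring, whose nitrogen is bonded to a sulfonyl sulfur, and cross the naphthalene ring that carries this sulfur to C15, opposite it in the same ring. C15 carries N12, N12 holds H12 and C17, and C17 holds O16 and a phenyl ring through C14. C15 and H12 of molecule C trade places: C15 is on the side of O16 at the outset, H12 at the finish. The group joined through N12-C15 of molecule C turns as well. C17-C14 of molecule C turns as well on the way.

How do the barriers rank? Gas-phase electronic energy is meant, measured from the first minimum. We find a saddle point 17.7 kcal/mol above the start for molecule A. A single starting conformer stands behind each barrier. C1-N5 of molecule A moves from 1.36 Å through 1.45 Å at the top to 1.37 Å. Counted from the start, the final form of molecule A is 2.6 kcal/mol higher.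

We read a 22.7 kcal/mol barrier for molecule B from the second path. At the outset C11-N7 of molecule B is 1.36 Å, at the top 1.45 Å, at the finish 1.39 Å. OrbMol v2 aims to copy ωB97M-V/def2-TZVPD. The step of molecule B ends 7.8 kcal/mol above its start.

The third path reaches a saddle point 12.2 kcal/mol above the start for molecule C. Each molecule has a single computed saddle point here, and others may exist. At the top C17-N12 of molecule C comes to 1.45 Å; it is 1.38 Å at the outset and 1.38 Å at the finish. Counted from the start, the final form of molecule C is 1.7 kcal/mol higher. These molecules differ in more than the groups beside the axis. We read across the board once again: the amide nitrogens sit on an indole, a sulfur-containing five-membered ring and a naphthalene, and the carbonyl carbons carry a pyridone-bearing methylene, a chlorine-bearing methylene and a phenyl ring. From the lowest barrier to the highest the order is molecule C, molecule A, molecule B.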